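Bonds to make and break in `C[C:2](C)=[S+:4][O-:5].N#C[C:9]#[C:1]C#N>>C[C:2]1(C)[S:4][O:5][C:1](C#N)=[C:9]1C#N`: C2-C9 and O5-C1 are the two new ones, and what gives way on the other side is bond multiplicity, between atoms that stay joined.

As drawn, from left to right, this step is a 1,3-dipolar cycloaddition of a sulfine (a thiocarbonyl oxide) to an alkyne.

Left side, the sulfine `C[C:2](C)=[S+:4][O-:5]`: C2 carries two methyl groups and a double bond to S4, S4 carries the formal positive charge and a single bond to O5, and O5 carries the formal negative charge. That makes a chain of three atoms, C2, S4, O5, whose two ends take on new partners. Right side, the alkyne `N#C[C:9]#[C:1]C#N`: a triple bond C9-C1 with one cyano group on each carbon, symmetric as drawn, its two carbons differing by label alone. Each new bond joins an end of the chain to an alkyne carbon, the carbon end C2 to C9 and the oxygen end O5 to C1.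

Product side, `C[C:2]1(C)[S:4][O:5][C:1](C#N)=[C:9]1C#N`: one neutral five-membered ring, running C2, S4, O5, C1, C9 and back to C2. C2-S4 drops to a single bond. C9-C1, triple in the alkyne, is the double bond of the ring. The formal charges on S4 and O5 are gone, and C2 now has four neighbours: its two methyl groups, S4 and C9.

Electronic energies in the gas phase are used throughout; one set of geometries, optimised at B3LYP-D3(BJ)/def2-SVP, serves both levels; each reaction energy is taken between the separate, relaxed molecules of the two sides. From B3LYP/def2-SVP to B3LYP-D3(BJ)/def2-SVP this step's reaction energy goes from -48.8 kcal/mol to -57.1 kcal/mol, a shift of -8.3 kcal/mol. Over 679 counted steps of this class, the same change of level shifts the reaction energy by -8.7 kcal/mol in the median, by -10.6 kcal/mol to -6.5 kcal/mol in eight of ten; among those counted, this step lies inside that span. On a further step of the class, its reaction energy at B3LYP/def2-SVP less 8.7 kcal/mol stands for the one at B3LYP-D3(BJ)/def2-SVP; 2.2 kcal/mol is the margin (how far that span reaches from its median); the margin is on the shift between the two levels alone, not on how accurate either level is. For this step the rule yields -48.8 kcal/mol less 8.7 kcal/mol, that is -57.5 kcal/mol, where B3LYP-D3(BJ)/def2-SVP gives -57.1 kcal/mol, a gap of 0.4 kcal/mol, inside the margin. The def2-SVP basis is too small for the bonds of oxidised sulfur. B3LYP-D3(BJ)/def2-SVP puts this step's reaction energy too low: on the same geometries ωB97M-V/def2-TZVP gives -51.2 kcal/mol.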